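A: On seeing `C[C:5](O)([C:7](N)=[CH2:2])[NH2:9]>>C[C:5]1(O)[CH2:2][C:7]1(N)[NH2:9]` the forecaster thought of a shift of the amino nitrogen N9 onto the former double bond, with the carbon skeleton closing to a small ring.

B: Before the reasoning, read me the drawing. What sits where?

A: In the reactant, C5 carries a methyl group, a hydroxyl group, the amino nitrogen N9 and C7. C7 carries a second amino group and is doubly bonded to the methylene end C2. In the product, C5, C2 and C7 make a three-membered ring. C5 keeps its methyl and hydroxyl groups, and C7 now bears two amino groups, one of them N9.

B: Which bonds change?

A: C5-N9 breaks, C5-C2 forms and C7-N9 forms, while C7-C2 drops to a single bond.

B: How did the forecaster picture that happening?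

A: The forecaster pictured a polar transition state. The forecaster reasoned that stretching C5-N9 would leave C5 with positive charge. The hydroxyl oxygen could stabilize that charge. The C2 end should attack C5 and push positive charge onto C7, where the remaining amino group could stabilize it. That C7 would be the natural landing site for N9, so N9 could bridge C5 and C7 while C2 swings in.

B: What did that mean for the barrier?

A: The forecaster reasoned that a neutral carbon-nitrogen bond would have to be largely broken. The forecaster judged that neighbouring groups could give limited help and that a three-membered ring would have to form as well. The forecaster guessed a barrier from those two burdens.

B: And the geometry of the saddle point?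

A: The forecaster concluded that all three changing bonds would be partly made or broken there. The forecaster expected C5-C2 to be still long at that stage. The forecaster guessed a length for C5-C2 and one for C5-N9, each between the reactant and product values. The forecaster concluded that the transition state would be central.

B: Now the calculation. On what footing do its energies stand?

A: Unless something else is named, an energy here is an electronic energy at M06-2X/def2-TZVP on geometries from B3LYP-D3(BJ)/def2-SVP in the gas phase, and a barrier is counted from the minimum at the reactant end of the path.

B: How high is the climb?

A: The calculation arrives at a barrier of 79.2 kcal/mol in electronic energy above the minimum at the reactant end of the path at M06-2X/def2-TZVP//B3LYP-D3(BJ)/def2-SVP in the gas phase. The blind forecast of 45.0 kcal/mol for the barrier in electronic energy above the minimum at the reactant end of the path at M06-2X/def2-TZVP//B3LYP-D3(BJ)/def2-SVP in the gas phase lies 34.2 kcal/mol under the calculated value.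

B: And the two ends of the path?

A: Next comes a 12.3 kcal/mol reaction energy in electronic energy between the minima at the two ends of the path at M06-2X/def2-TZVP//B3LYP-D3(BJ)/def2-SVP in the gas phase.

B: On to the geometry. Where does the new carbon-carbon bond stand?

A: The computed values are C5-C2 at 1.52 Å at the product end of the path and C5-C2 at 2.45 Å at the transition state. The forecast of 2.20 Å for C5-C2 is 0.25 Å shorter than the calculated value.

B: The bond that breaks?

A: Here the optimised structures carry C5-N9 at 1.48 Å at the reactant end of the path and C5-N9 at 2.31 Å at the transition state. The forecast of 2.00 Å for C5-N9 is 0.31 Å shorter than the calculated value.

B: And the place where N9 arrives?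

A: The geometry has C7-N9 at 1.44 Å at the product end of the path and C7-N9 at 1.74 Å at the transition state. C7-N9 at the transition state, 1.74 Å, is shorter than C5-N9, 2.31 Å.

B: Lengths are one measure. What is the other?

A: By bond order is meant the Wiberg bond order in the IAO basis, by charge the IAO charge, at B3LYP-D3(BJ)/def2-SVP. The saddle point carries a C5-C2 bond order of 0.06 at the transition state, a C7-N9 bond order of 0.55 and a C5-N9 bond order of 0.22. The old double bond comes in with a C7-C2 bond order of 1.36.

B: What share of the whole change does each of the three bonds show?

A: C5-C2 stands at 6% of its change in bond order. C7-N9 stands at 53% of its change in bond order. C5-N9 stands at 79% of its change in bond order.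

B: And across all three?

A: The three forming and breaking bonds have made 46% of their change in bond order on average. The blind forecast that the transition state would be central holds: the saddle point is central.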